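On the left of `O=[N+]([O-])c1ccc([S-:8])cc1.C1CC1[CH2:6][Br:7]>>O=[N+]([O-])c1ccc([S:8][CH2:6]C2CC2)cc1.[Br-:7]` stand two partners. One is an anion. Its S8 bears the formal negative charge and sits on a benzene ring, and on the ring carbon opposite S8 stands a nitro group, which carries a positive charge on nitrogen and a negative charge on one oxygen. The other partner is neutral. Its C6 is a methylene carbon with two hydrogens, and on that carbon sit Br7 and a cyclopropyl group. That ring has three carbon atoms, and it is drawn the same on both sides of the equation.

On the right, S8 still carries the benzene ring with its nitro group, and it now carries C6 as well, with the cyclopropyl group still in place on that carbon. Br7 stands alone as the bromide ion, so the negative charge as drawn has passed from S8 to Br7. Two bonds change: S8-C6 forms and C6-Br7 breaks. The ring bonds and the nitro group stay as drawn.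

As drawn, from left to right, this step is a bimolecular nucleophilic substitution of an alkyl halide by an anion. The path has a single stage.

The atoms can now be followed by energy and by bond order. Unless something else is named, an energy here is an electronic energy at B3LYP-D3(BJ)/ma-def2-SVP (with p functions on hydrogen) in a conductor-like polarizable continuum model of acetonitrile and a barrier is counted from the complex of the two partners; the geometries were optimised in that medium too. By bond order is meant the Wiberg bond order in the IAO basis, by charge the IAO charge.

Take S8, C6 and Br7. How far apart do they stand at the opening of the stretch, and what energy goes with that arrangement? The calculation finds that the point at 1% of the stretch of the path in which the bonds change has an electronic energy at B3LYP-D3(BJ)/ma-def2-SVP (with p functions on hydrogen) in a conductor-like polarizable continuum model of acetonitrile of 4.9 kcal/mol above the complex of the two partners, with 3.29 Å for S8-C6 (bond order 0.03), 2.11 Å for C6-Br7 (0.86).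

Where does the transition state lie? The transition state comes at 42% of the stretch of the path in which the bonds change.

How far have the bond changes come at that transition state? Judged by how far the bond changes have come at the transition state, 41% on average (under 40% early, over 60% late), the transition state is central; the per cent of the stretch says where it lies on the way, which is another measure.

How high does the transition state stand? The calculation gives a barrier of 12.2 kcal/mol at B3LYP-D3(BJ)/ma-def2-SVP (with p functions on hydrogen) in a conductor-like polarizable continuum model of acetonitrile, in electronic energy, above the complex of the two partners. Beside it stands a barrier of 17.6 kcal/mol at ωB97M-V/def2-TZVP//B3LYP-D3(BJ)/ma-def2-SVP (with p functions on hydrogen) in a conductor-like polarizable continuum model of acetonitrile, in electronic energy, above the complex of the two partners.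

What do S8-C6 and C6-Br7 look like on the far side of the transition state? In the computed path, the point at 50% of the stretch of the path in which the bonds change has an electronic energy at B3LYP-D3(BJ)/ma-def2-SVP (with p functions on hydrogen) in a conductor-like polarizable continuum model of acetonitrile of 11.8 kcal/mol above the complex of the two partners, with 2.71 Å for S8-C6 (bond order 0.33), 2.71 Å for C6-Br7 (0.29).

From the point at 50% of that stretch the energy has 31.6 kcal/mol yet to fall to the minimum at the product end of the path. The calculation puts a reaction energy of -19.8 kcal/mol at B3LYP-D3(BJ)/ma-def2-SVP (with p functions on hydrogen) in a conductor-like polarizable continuum model of acetonitrile, in electronic energy, between the minima at the two ends of the path on this step.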